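A: On seeing the structures the forecaster thought of the six-membered ring and its two carbon-nitrogen bonds. Here is the step as drawn: `CC(C)(C)[C:6]1=[CH:8][CH2:9][N:5]=[N:7][CH2:1]1>>CC(C)(C)[C:6]([CH:8]=[CH2:9])=[CH2:1].[N:5]#[N:7]`. As drawn, from left to right, this step is a retro-Diels-Alder loss of dinitrogen from a 3,6-dihydropyridazine to a diene.

B: What is in that ring?

A: C1, C6, C8, C9, N5 and N7 make up the six-membered ring of the reactant. C6 carries the tert-butyl group and stands next to C1. N5 and N7 are joined by a double bond, and C6 and C8 by another. Two bonds break, C9-N5 and C1-N7. C9-C8 and C6-C1 each rise to a double bond, N5-N7 rises to a triple bond, and C8-C6 drops to a single bond.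

B: What did the forecaster make of the departing fragment?

A: The forecaster reasoned that losing dinitrogen would release a great deal of energy. The forecaster concluded that the saddle point should resemble the reactant and be early.

B: And the height of the barrier?

A: The forecaster judged that a ring of this kind should lose dinitrogen under mild heating. It reasoned that the barrier should stay beneath that of a fragmentation giving a stable alkene.

B: And the two breaking bonds?

A: The forecaster reasoned that the tert-butyl group on C6 should ease the loosening of C1-N7. It expected both carbon-nitrogen bonds to be stretched at the saddle point, with C1-N7 the longer.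

B: Now the energies. What comes out for the whole step?

A: The level is ωB97X-D/def2-TZVP//B3LYP-D3(BJ)/def2-SVP in the gas phase and the energies are given in enthalpy, unless something else is named; a barrier is counted from the reactant at its lowest located minimum. Across the step the calculation gives a -33.4 kcal/mol reaction energy in enthalpy between the separate, relaxed molecules of the two sides at ωB97X-D/def2-TZVP//B3LYP-D3(BJ)/def2-SVP in the gas phase.

B: How high is the climb?

A: On the geometries optimised at B3LYP-D3(BJ)/def2-SVP, the saddle point's and those of the minima on both sides, the barrier in enthalpy above the reactant at its lowest located minimum in the gas phase comes to 9.5 kcal/mol at B3LYP-D3(BJ)/def2-SVP, 8.8 kcal/mol at B3LYP/6-31G(d), 12.2 kcal/mol at M06-2X/6-31G(d), 12.8 kcal/mol at ωB97M-V/def2-TZVP and 13.6 kcal/mol at ωB97X-D/def2-TZVP. The blind forecast of 30.0 kcal/mol for the barrier in enthalpy above the reactant at its lowest located minimum at ωB97X-D/def2-TZVP//B3LYP-D3(BJ)/def2-SVP in the gas phase was 16.4 kcal/mol too high.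

B: Now C9-N5.

A: The optimised structures carry a C9-N5 distance of 1.50 Å at the reactant end of the path and a C9-N5 distance of 1.85 Å at the transition state. The forecast of 2.02 Å for C9-N5 was 0.17 Å too long.

B: And C1-N7?

A: Here the path has a C1-N7 distance of 1.50 Å at the reactant end of the path and a C1-N7 distance of 1.85 Å at the transition state. The forecast of 2.08 Å for C1-N7 was 0.23 Å too long. C9-N5 at the transition state, 1.85 Å, and C1-N7, 1.85 Å, are about the same.

B: How do the bonds move along the path?

A: Along the path the bonds change in one stage, and along the path C9-N5 and C1-N7 change together.

B: How far have they come at the saddle point?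

A: By bond order is meant the Wiberg bond order in the IAO basis, by charge the IAO charge, at B3LYP-D3(BJ)/def2-SVP. The two carbon-nitrogen bonds show a bond order of 0.57 for C9-N5 at the transition state and a bond order of 0.58 for C1-N7. Along the carbon chain stand a bond order of 1.31 for C9-C8, a bond order of 1.28 for C6-C1 and a bond order of 1.53 for C8-C6. Between the nitrogens the calculation has a bond order of 2.37 for N7-N5.

B: And the charge on the nitrogen side?

A: The calculation has N7 with a charge of -0.10 e at the reactant end of the path and N7 with a charge of -0.07 e at the transition state.

B: Where does that leave the saddle point on the path?

A: At the transition state, C9-N5 and C1-N7 are about equally far along. On average the two breaking bonds stand at 40% of their change in bond order at the transition state. The blind forecast that the transition state would be early does not hold: the saddle point is central.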